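`C[NH:8][C@H:5](C#N)[CH2:9]O`

N8-C9 is the bond to be made and C5-C9 the bond to be broken in `C[NH:8][C@H:5](C#N)[CH2:9]O>>C[NH+:8]([CH2:9]O)[CH-:5]C#N`. The class of this step gathers steps that start from one molecule, drawn from two public data sets and recomputed alike, in each of which, as here, a carbon-nitrogen bond forms and a carbon-carbon bond breaks. The sorting looks at the changing bonds and at which of them share an atom, at nothing beyond in the molecule; the members hold up to 10 non-hydrogen atoms.

What is the starting molecule? It is an open chain with no ring. C5 is a stereocentre and carries one hydrogen, a cyano group, N8 and C9. N8 is a secondary amine nitrogen, with a methyl group and one hydrogen beside its bond to C5. C9 is the methylene carbon of a hydroxymethyl group.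

Where do the reacting atoms stand in relation to one another? C5 is bonded to both N8 and C9, so the hydroxymethyl group shifts from one atom to its direct neighbour, with no other heavy atom between them.

What is new in the product? The new N8-C9 bond gives N8 four bonds, to the methyl group, its hydrogen, C5 and C9, and a formal positive charge. C5 now bears a formal negative charge and has three bonds, to its hydrogen, the cyano group and N8. It has ceased to be a stereocentre. The two formal charges stand on adjacent atoms of a molecule that is neutral overall.

Electronic energies in the gas phase, barriers from the minimum at the reactant end of the path; both levels on geometries from B3LYP-D3(BJ)/def2-SVP. At B3LYP-D3(BJ)/def2-SVP this step's barrier is 89.2 kcal/mol, at ωB97M-V/def2-TZVP 94.9 kcal/mol: a move by +5.7 kcal/mol. Among the 297 steps of its class computed alike the median move is -1.9 kcal/mol; between -5.2 kcal/mol and +5.7 kcal/mol lie eight of ten: this step lies at the upper edge of that span. A median move of -1.9 kcal/mol is less than the scatter around it: the allowance counts for more than the median; what carries over to a next step computed alike is the barrier at B3LYP-D3(BJ)/def2-SVP plus the class's median, with an allowance of 7.6 kcal/mol, as an estimate of the barrier at ωB97M-V/def2-TZVP: in the class itself that held for eight of ten or more of the steps. With nothing added this step's barriers at B3LYP-D3(BJ)/def2-SVP and at ωB97M-V/def2-TZVP lie 5.7 kcal/mol apart; adding the median gives 87.3 kcal/mol and leaves 7.6 kcal/mol: within the allowance; on this step the median added makes the miss larger, not smaller. This step is one of the 297 steps counted.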